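The trimethylsilyl member is drawn as `C[Si](C)(C)[C:1]1=[C:7](Cl)[CH2:2][N:9]=[N:3][CH2:4]1>>C[Si](C)(C)[C:1]([C:7](Cl)=[CH2:2])=[CH2:4].[N:9]#[N:3]`, and the ethoxy member as `CCO[C:1]1=[C:7](Cl)[CH2:2][N:9]=[N:3][CH2:4]1>>CCO[C:1]([C:7](Cl)=[CH2:2])=[CH2:4].[N:9]#[N:3]`.

The pair shown is made of two reactions of a single class: each time, from left to right as drawn, a retro-Diels-Alder loss of dinitrogen from a 3,6-dihydropyridazine to a diene.

The trimethylsilyl member and the ethoxy member share one ring skeleton and one set of atom labels. The left-hand side of each is a single six-membered ring, closed through C1, C7, C2, N9, N3 and C4, with a chlorine atom on C7. The right-hand side of each holds two separate molecules: dinitrogen, made of N3 and N9, and an open-chain diene whose four carbon atoms run C4, C1, C7, C2. Two ring bonds are gone on the right-hand side, C2-N9 and C4-N3, and the ring is gone with them. C2-C7 rises to a double bond, and so does C1-C4. C7-C1 drops to a single bond. N3-N9 rises to a triple bond. The one group that is changed stands on C1: a trimethylsilyl group, bonded through silicon, in the trimethylsilyl member, and an ethoxy group, bonded through oxygen, in the ethoxy member. On the left-hand side, this group sits on a ring carbon. On the right-hand side, it sits on an inner carbon of the diene. On both sides, its carrier is C1, an atom whose own bonds change, and C1 stands next to C4, whose bond to N3 is gone.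

One definition serves both members: right-hand side less left-hand side, taken between the separate, relaxed molecules of the two sides; structures are not part of the comparison: reactants and products are those optimised at B3LYP-D3(BJ)/def2-SVP for both levels; which member has the lower, that is the more negative, reaction energy is said only for differences above 1.0 kcal/mol; what is compared throughout is the electronic reaction energy in the gas phase.

Taken at B3LYP-D3(BJ)/def2-SVP, the reaction energy is -27.6 kcal/mol in the trimethylsilyl member's case and -35.3 kcal/mol in the ethoxy member's; the difference comes to 7.7 kcal/mol, and the lower value belongs to the ethoxy member.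

At B3LYP-D3(BJ)/def2-TZVP the trimethylsilyl member shows a reaction energy of -33.7 kcal/mol, the ethoxy member one of -41.3 kcal/mol: a difference of 7.6 kcal/mol, and the ethoxy member lies lower.

The ethoxy member's reaction energy less the trimethylsilyl member's equals the energy of an exchange on paper, in which the ethoxy member's reaction runs forwards and the trimethylsilyl member's backwards.

From B3LYP-D3(BJ)/def2-SVP to B3LYP-D3(BJ)/def2-TZVP, -6.1 kcal/mol is the shift of the trimethylsilyl member's reaction energy and -6.0 kcal/mol that of the ethoxy member's; the difference between the two changes by 0.1 kcal/mol, from -7.7 kcal/mol to -7.6 kcal/mol.

For 315 counted pairs from 253 reactions of the class, 0.3 kcal/mol is the median size of a difference's change, 6.1 kcal/mol that of a reaction energy's shift; in eight pairs out of ten the change is 0.7 kcal/mol or less; of 240 pairs with a lower member at B3LYP-D3(BJ)/def2-SVP, that member is still the lower at B3LYP-D3(BJ)/def2-TZVP in 224, the other one in none, and the call is too close in 16; this pair was itself counted for the class.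

Looking ahead to the next pair of this class, the difference at B3LYP-D3(BJ)/def2-TZVP can be put equal to the one at B3LYP-D3(BJ)/def2-SVP, a rule that is off by 0.7 kcal/mol or less eight times out of ten; the lower member stays the lower in 224 of 240 pairs that can be ranked; for a single reaction energy the median shift is 6.1 kcal/mol: at least twice a difference's 0.3 kcal/mol; the accuracy of either level is not what these counts test.

This pair: a change of 0.1 kcal/mol in the difference, within the 0.7 kcal/mol that covers eight pairs in ten; the ranking is the same both times: the ethoxy member lies lower at B3LYP-D3(BJ)/def2-SVP and at B3LYP-D3(BJ)/def2-TZVP.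

How often such an estimate holds was counted on some computed cases of the class; for further cases it may hold less often.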